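What stands on the two sides of `[CH:4]#[N+:3][S-:8].CO[C@@H](C)[CH:5]=[O:6]>>CO[C@@H](C)[C@H:5]1[S:8][N:3]=[CH:4][O:6]1`, and which bonds separate them?

C4 carries one hydrogen and a triple bond to N3; N3 bears the positive formal charge and the terminal S8 the negative one. C5 is an aldehyde carbon with one hydrogen and a double bond to O6, and the neighbouring carbon bears a methoxy group, a methyl group and a hydrogen, with its configuration drawn. The step drawn here, read from left to right, is a 1,3-dipolar cycloaddition of a nitrile sulfide to a carbonyl group.

On the left stand the nitrile sulfide `[CH:4]#[N+:3][S-:8]` and the aldehyde `CO[C@@H](C)[CH:5]=[O:6]`; on the right stands one product, `CO[C@@H](C)[C@@H:5]1[O:6][CH:4]=[N:3][S:8]1`, a neutral five-membered ring of one oxygen, one sulfur, one nitrogen and two carbons. New on the product side are C4-O6 and S8-C5. C4-N3, triple on the left, is a double bond on the right, and O6-C5 drops to a single bond. No pair of atoms loses its bond entirely. C5 carries hydrogen, O6, S8 and the side-chain carbon on the product side, and it is drawn with a defined configuration.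

The comparison is of electronic energies in the gas phase; only the level of the energy changes: the geometries are those of B3LYP-D3(BJ)/def2-SVP; a reaction energy is the difference between the separate, relaxed molecules of the two sides. This step's reaction energy reads -37.7 kcal/mol at B3LYP-D3(BJ)/def2-SVP and -44.6 kcal/mol at ωB97M-V/def2-TZVP; that is a shift of -6.9 kcal/mol. Among the 63 steps counted for this class, the same change of level shifts the reaction energy by -8.3 kcal/mol in the median, by -10.0 kcal/mol to -6.9 kcal/mol in eight of ten; this step, one of those counted, lies at the upper end of that span. With a further step of this class in hand, its reaction energy at B3LYP-D3(BJ)/def2-SVP less 8.3 kcal/mol stands for the one at ωB97M-V/def2-TZVP, give or take 1.7 kcal/mol (how far the span above reaches from its median); the margin tells how well the one level can stand in for the other in this class, not how accurate either is. This step by the rule: -37.7 kcal/mol less 8.3 kcal/mol comes to -46.0 kcal/mol; the value computed at ωB97M-V/def2-TZVP is -44.6 kcal/mol; 1.4 kcal/mol apart, inside the margin.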